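How high is the barrier of the step below at each level of theory applied to it, and what reaction energy does each level give?

In the reactant `O=C[C@@H:3]1[CH2:4][N:1]1[N:2]=O`, N1, C3 and C4 form a three-membered ring. N1 carries the nitroso group through N2, C3 carries the formyl group, and C4 is a methylene end. On the other side of the arrow stand `O=C[CH:3]=[CH2:4]` and `O=[N+:2]=[N-:1]`. The ring is gone there. C3-N1 and C4-N1 break, and N1 stays bound to N2 alone. C3-C4 rises to a double bond, and the formyl group is drawn alike on both sides. N1-N2 rises to a double bond, and N2 keeps its oxygen. The step drawn here, read from left to right, is a cheletropic loss of nitrous oxide from an N-nitrosoaziridine.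

The saddle point and the minima on both sides were optimised at B3LYP-D3(BJ)/def2-SVP in the gas phase, and in the transition state found there the formyl group is s-trans to the forming C3-C4 double bond. Every other level in this answer is a single point on those geometries. Three questions are open. How much energy does it take to reach the saddle point, where C3-N1 and C4-N1 are breaking? What reaction energy belongs to the step as a whole? How far does each single-point level shift the barrier from the value at the level of the geometry?

What follows is electronic energy at B3LYP-D3(BJ)/def2-SVP in the gas phase wherever nothing else is named, with each barrier counted from the reactant at its lowest located minimum. For this step the calculation finds a 21.0 kcal/mol barrier in electronic energy above the reactant at its lowest located minimum at B3LYP-D3(BJ)/def2-SVP in the gas phase. The step as a whole comes to a -28.0 kcal/mol reaction energy in electronic energy between the separate, relaxed molecules of the two sides at B3LYP-D3(BJ)/def2-SVP in the gas phase.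

Now the first single point. Here the saddle point carries a 27.6 kcal/mol barrier in electronic energy above the reactant at its lowest located minimum at M06-2X/def2-TZVP//B3LYP-D3(BJ)/def2-SVP in the gas phase. Going from B3LYP-D3(BJ)/def2-SVP to M06-2X/def2-TZVP//B3LYP-D3(BJ)/def2-SVP, in electronic energy in the gas phase, raises the barrier, counted from the reactant at its lowest located minimum, by 6.6 kcal/mol. The step as a whole has a -26.1 kcal/mol reaction energy in electronic energy between the separate, relaxed molecules of the two sides at M06-2X/def2-TZVP//B3LYP-D3(BJ)/def2-SVP in the gas phase.

The second single point assigns the saddle point a 25.5 kcal/mol barrier in electronic energy above the reactant at its lowest located minimum at PBE0-D3(BJ)/def2-SVP//B3LYP-D3(BJ)/def2-SVP in the gas phase. For the step as a whole, the computed value is a -21.5 kcal/mol reaction energy in electronic energy between the separate, relaxed molecules of the two sides at PBE0-D3(BJ)/def2-SVP//B3LYP-D3(BJ)/def2-SVP in the gas phase. Going from B3LYP-D3(BJ)/def2-SVP to PBE0-D3(BJ)/def2-SVP//B3LYP-D3(BJ)/def2-SVP, in electronic energy in the gas phase, raises the barrier, counted from the reactant at its lowest located minimum, by 4.5 kcal/mol.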